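`N#CC[C:2]#[N+:5][S-:4].CC[C:9](C1CC1)=[O:3]`

On C2 of `N#CC[C:2]#[N+:5][S-:4]` sits a methylene group that carries a cyano group, and from C2 the chain runs through N5 to S4, with the formal plus charge on N5 and the formal minus charge on S4. On C9 of `CC[C:9](C1CC1)=[O:3]` sit an ethyl group and a cyclopropyl ring, and O3 is the oxygen of the carbonyl group at C9.

The two partners join to `CC[C@@:9]1(C2CC2)[C:2](CC#N)=[N:5][S:4][O:3]1`. The drawn product holds a five-membered ring. Its atoms run from C9 to C2, on to N5 and S4, through O3 and back to C9. Each new bond joins one end of the chain to one end of the carbonyl group: C2-C9 forms, and S4-O3 forms. C9-O3 drops to a single bond, and C2-N5 stands as a double bond in the drawing. C9 now bears four different groups: the ethyl group, the cyclopropyl ring, O3 and C2. The ethyl group, the cyclopropyl ring and the side chain with the cyano group all stay in place in the drawing, and the ring of three carbon atoms stays closed.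

The step drawn here, read from left to right, is a 1,3-dipolar cycloaddition of a nitrile sulfide to a carbonyl group. This way round is computed here as a rival to the other one; whether partners of these two kinds take it in an experiment is not said here.

C2 and S4 stand at the two ends of the chain of three atoms, C9 and O3 at the two ends of the carbonyl group. Unless something else is named, an energy here is an electronic energy at B3LYP-D3(BJ)/def2-SVP in the gas phase, and a barrier is counted from the complex of the two partners. The bond orders are of Wiberg's kind, in the IAO basis. How far apart do C2 and C9 stand, and S4 and O3, on the way up? In the calculation, at 25% of the stretch of the path in which the bonds change the electronic energy at B3LYP-D3(BJ)/def2-SVP in the gas phase is 17.9 kcal/mol above the complex of the two partners, with C2-C9 at 2.26 Å (bond order 0.17), S4-O3 at 2.56 Å (0.11).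

How high is the barrier for joining these four atoms? The calculation finds a 22.1 kcal/mol barrier in electronic energy above the complex of the two partners at B3LYP-D3(BJ)/def2-SVP in the gas phase. Beside it stands a 24.0 kcal/mol barrier in electronic energy above the complex of the two partners at ωB97M-V/def2-TZVP//B3LYP-D3(BJ)/def2-SVP in the gas phase.

Where on the way does the transition state lie? The transition state lies at 45% of the stretch of the path in which the bonds change.

How far have the two forming bonds come at the transition state? The two forming bonds have made 39% of their change in bond order at the transition state, on average: by that measure (under 40% early, over 60% late) it is early; where it lies on the way, in per cent of the stretch, is another measure. The path runs in one stage.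

What do the distances between C2 and C9, and between S4 and O3, come to where the stretch closes? On the computed path, at 100% of the stretch of the path in which the bonds change the electronic energy at B3LYP-D3(BJ)/def2-SVP in the gas phase is 1.2 kcal/mol below the complex of the two partners, with C2-C9 at 1.55 Å (bond order 0.93), S4-O3 at 1.90 Å (0.78).

At 100% of that stretch the path is not yet at its end: the energy there lies 7.4 kcal/mol above the minimum at the product end of the path. The step has a reaction energy of -8.6 kcal/mol in electronic energy between the minima at the two ends of the path at B3LYP-D3(BJ)/def2-SVP in the gas phase. This step's reaction energy is better taken from ωB97M-V/def2-TZVP, which on the same geometries gives -22.2 kcal/mol.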